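The forecaster reasoned that the hydrazine nitrogen would migrate from the saturated carbon to the carbonyl carbon while the two carbons between them are expelled as ethylene. The starting material is `N[NH:8][CH2:4][CH2:2][CH:9]=O`, and the products are `[CH2:2]=[CH2:4]` and `N[NH:8][CH:9]=O`. As drawn, N8-C9 forms, C2-C9 breaks and C4-N8 breaks, and the four atoms C2, C4, N8 and C9 make up the ring of reacting atoms.

How high a climb would such a ring demand? The forecaster argued that a four-membered loop of reacting atoms should be electronically unfavourable. It reasoned that the lone pair on nitrogen, helped by the neighbouring amino group, would attack the carbonyl carbon as a nucleophile, and that the oxygen could take up electron density. The forecaster thought that the growing alkene would assist both cleavages, and that this help should temper the barrier. What of the geometry? The forecaster expected both breaking bonds to be stretched but still connected. It reasoned that the carbon-carbon bond would be the longer of the two, and that the carbon-nitrogen bond should stay shorter. The forecaster judged that the new bond would be only partly made, and it concluded that the transition state would lie midway along the path.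

What has to be known to test this? To begin with, how the two breaking bonds start out. The optimised reactant has a C2-C9 distance of 1.51 Å at the reactant end of the path and a C4-N8 distance of 1.46 Å. Next comes the saddle point itself, which carries a single imaginary frequency of 549i cm-1. There the carbon-carbon bond of the ring shows a C2-C9 distance of 1.99 Å at the transition state. On that length, the forecast of 2.15 Å for C2-C9 came out 0.16 Å too long. The carbon-nitrogen bond shows a C4-N8 distance of 1.95 Å. The forecast of 1.95 Å for C4-N8 came out exactly right, which counts as a hit. The new bond also needs a figure: the calculation finds an N8-C9 distance of 1.54 Å, set against an N8-C9 distance of 1.36 Å at the product end of the path.

Which of these bonds carries the motion across the saddle? In the imaginary mode, C2-C9 makes up 61% of the stretching of the three forming and breaking bonds in the imaginary mode, C4-N8 makes up 37% of the stretching of the three forming and breaking bonds in the imaginary mode, and N8-C9 makes up 3% of the stretching of the three forming and breaking bonds in the imaginary mode.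

Lengths alone do not say how far the bonding has changed, and a convention is needed: bond orders are Wiberg bond orders in the IAO basis and charges are IAO charges, at B3LYP-D3(BJ)/def2-SVP. By that measure, N8-C9 stands at 67% of its change in bond order at the transition state, while C2-C9 stands at 54% of its change in bond order and C4-N8 stands at 54% of its change in bond order. The ethylene bond in the making appears as C4-C2 with a bond order of 1.33. For the two cleavages side by side, the bond order of C2-C9 at the transition state, 0.46, and that of C4-N8, 0.47, are about the same. Overall, on average the three forming and breaking bonds stand at 58% of their change in bond order at the transition state. As to where the saddle point sits, the blind forecast that the transition state would be central holds: the saddle point is central.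

What does the sequence look like over the whole path? The path has a single stage. Within it, along the path C2-C9 lags behind N8-C9, and along the path C4-N8 and C2-C9 change together.

Only the energies remain, and they need their own convention: barriers are counted from the minimum at the reactant end of the path; unless something else is named they are given in electronic energy, in the gas phase, at ωB97M-V/def2-TZVP//B3LYP-D3(BJ)/def2-SVP. Between the two ends the computed path has a 2.2 kcal/mol reaction energy in electronic energy between the minima at the two ends of the path at ωB97M-V/def2-TZVP//B3LYP-D3(BJ)/def2-SVP in the gas phase. How high is the saddle point? The four-membered ring costs a barrier in electronic energy above the minimum at the reactant end of the path at ωB97M-V/def2-TZVP//B3LYP-D3(BJ)/def2-SVP in the gas phase that comes to 57.6 kcal/mol. Against that figure, the blind forecast of 48.0 kcal/mol for the barrier in electronic energy above the minimum at the reactant end of the path at ωB97M-V/def2-TZVP//B3LYP-D3(BJ)/def2-SVP in the gas phase came out 9.6 kcal/mol too low.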